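Which bonds have to be made and broken in `CC(C)[C@H:4](CC#N)[C:3](=O)[CH:5]=[N+:8]=[N-:6]>>CC(C)[C@H:4](CC#N)[CH:5]=[C:3]=O.[N:8]#[N:6]`, and what stands at the reacting atoms on each side?

The step drawn here, read from left to right, is a Wolff rearrangement.

One new bond forms, C4-C5, and two bonds are gone, C4-C3 and C5-N8. The reactant `CC(C)[C@H:4](CC#N)[C:3](=O)[CH:5]=[N+:8]=[N-:6]` is a diazo ketone: C3 is the carbonyl carbon, bonded to C4 and to the diazo carbon C5. C5 carries one hydrogen and the chain of N8 and N6, with the formal positive charge on N8 and the formal negative charge on N6. C4 is a stereocentre as drawn, with one hydrogen, an isopropyl group and a cyanomethyl group. The product side holds two molecules. The larger one, `CC(C)[C@@H:4]([CH:5]=[C:3]=O)CC#N`, is a ketene: C4 passes from C3 to C5, and C5 now stands between C4 and C3. C3-C5 rises to a double bond, and C3 has two double bonds, one to C5 and one to oxygen. The other molecule, `[N:8]#[N:6]`, is dinitrogen, made up of N8 and N6 alone: N8-N6, drawn double in the reactant, is a triple bond here, and neither atom carries a formal charge.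

Reaction energies are differences between the separate, relaxed molecules of the two sides; electronic energies in the gas phase are used throughout; one set of geometries, optimised at B3LYP-D3(BJ)/def2-SVP, serves both levels. For this step the calculation gives a reaction energy of -31.0 kcal/mol at M06-2X/def2-TZVP and of -32.2 kcal/mol at ωB97M-V/def2-TZVP: a shift of -1.2 kcal/mol. Among the 110 steps counted for this class, the same change of level shifts the reaction energy by -1.4 kcal/mol in the median, by -1.6 kcal/mol to -1.2 kcal/mol in eight of ten; this step is among those counted and lies at the upper end of that span. As to a further step of the class, the estimate of the reaction energy at ωB97M-V/def2-TZVP is the value at M06-2X/def2-TZVP less 1.4 kcal/mol, give or take 0.2 kcal/mol, as far as that span reaches from the median; it is the shift's spread that the margin measures: how near either level comes to the true value is another matter. Applied to this step, the rule turns -31.0 kcal/mol into -32.4 kcal/mol (less 1.4 kcal/mol); the calculation at ωB97M-V/def2-TZVP has -32.2 kcal/mol; the two values lie 0.2 kcal/mol apart, inside the margin.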